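`C[C:4]1([CH3:1])[C:5](=O)[C:9]1(N)N`

The C1-C4 bond, which the opening step breaks, ties one of two methyl groups to a ring carbon of `C[C:4]1([CH3:1])[C:5](=O)[C:9]1(N)[NH2:8]`. This molecule is built on a three-membered carbon ring. The ring atoms are C4, C5 and C9. C4 carries the two methyl groups, and C1 is the carbon of one of them. C5 is the carbonyl carbon. C9 carries two amino groups, and N8 is the nitrogen of one of them. With its labels the structure is written `C[C:4]1([CH3:1])[C:5](=O)[C:9]1(N)[NH2:8]`. As drawn, it has no formal charges.

What does the first step do to this ring? In step 1 C1-C5 forms and C1-C4 and C9-C5 break. In the reactant the methyl carbon C1 is bonded to C4; in the product it is bonded to C5, with three hydrogens on it on both sides. The product is `CC(=O)C(C)=C(N)N`, with labels `C[C:4]([C:5](=O)[CH3:1])=[C:9](N)[NH2:8]`. The ring has opened, and the product side is one open-chain molecule. C5 is the carbon of an acetyl group here, bonded to C1, to its oxygen and to C4. C9-C4 rises to a double bond; C4 bears the methyl group that it has kept, and C9 bears both amino groups. At the saddle point the reacting atoms form a ring of four atoms.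

How high does that saddle point stand? At B3LYP-D3/TZVP in the gas phase, all energies are electronic energies, without zero-point or thermal corrections; a barrier counts from the side before its step, each molecule optimised on its own. A trained classifier tied each saddle point to its reaction in the RGD1 data set, which reports no path followed from any of them at a DFT level; the energies, at B3LYP-D3/TZVP, are the set's own; bond orders and charges are ours, at B3LYP-D3(BJ)/def2-SVP on its geometries. The data set lists step 1 in the opposite direction: there the side told here as the reactant is listed as the product, and the barrier told here is counted from the data set's own energies of the saddle point and of that side. For this ring opening the calculation finds a barrier of 70.2 kcal/mol for step 1. It is paired with a reaction energy of -48.0 kcal/mol for step 1. The way back has a reverse barrier of 118.2 kcal/mol for step 1.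

What is available for a step is three still pictures: the reactant, the saddle point and the product. How far has each bond come in the picture at the saddle point? A word on the measures: the bond orders are of Wiberg's kind, in the IAO basis and the charges are IAO charges, at B3LYP-D3(BJ)/def2-SVP on the data set's geometries. The saddle point shows 2.20 Å for C1-C4 and 1.60 Å for C9-C5 and 1.73 Å for C1-C5 at the saddle point of step 1. For the two breaking bonds the analysis gives a bond order of 0.29 for C1-C4 and a bond order of 0.73 for C9-C5. The forming bond has a bond order of 0.62 for C1-C5, and beside it stands a bond order of 0.97 for C9-C4.

Which of several like atoms carries a label into the next step is our convention, no finding; otherwise an atom keeps its label throughout.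

The second step takes up `[CH3:1][C:5](=O)[C:4](C)=[C:9](N)[NH2:8]`. In this reactant C5 is bonded to C4, and N8 is bonded to C9 as the nitrogen of one of the two amino groups there. What can a four-atom array of C5, C4, C9 and N8 give? In step 2 C5-N8 forms and C5-C4 and C9-N8 break. At the saddle point the reacting atoms form a ring of four atoms. The product side holds two molecules. One is `CC(N)=O`, with labels `O=[C:5]([NH2:8])[CH3:1]`: the acetyl carbon C5 has C1 and its oxygen as partners and is bonded to the amino nitrogen N8, and the group so drawn is an amide. N8 carries two hydrogens in the reactant and in the product alike; none of the bonds to hydrogen changes in this step. The second molecule is `CC#CN`, with labels `C[C:4]#[C:9]N`: C4 and C9 are joined by a triple bond, C4 bears a methyl group, and C9 bears the one amino group left to it.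

How high is the barrier to this fragmentation? The computed answer is a barrier of 81.0 kcal/mol for step 2. With it comes a reaction energy of 39.7 kcal/mol for step 2. In the reverse direction there is a reverse barrier of 41.3 kcal/mol for step 2. The optimised structure has 1.56 Å for C5-N8 and 1.63 Å for C5-C4 and 2.18 Å for C9-N8 at the saddle point of step 2. The forming bond shows a bond order of 0.81 for C5-N8. The two breaking bonds show a bond order of 0.73 for C5-C4 and a bond order of 0.26 for C9-N8. The bond between the two carbons of the ynamine fragment has a bond order of 1.94 for C9-C4.

From the first structure to the last, by the labels: C1-C5 and C5-N8 are there at the end and were not at the start; C1-C4, C9-C5, C5-C4 and C9-N8 were there at the start and are not at the end.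

What does the energy profile look like when the two entries are laid end to end? The data set computed each step by itself, as a separate entry. Laying them end to end is our doing: one entry's product is the next entry's reactant, and its energies in the two entries agree within 0.05 kcal/mol. Nothing in the numbers says that a molecule would take this road. The joined profile has the product of step 1 lying 48.0 kcal/mol below the starting molecule. On the two barriers: step 2 has the largest barrier, 81.0 kcal/mol, which is also the largest rise to any later saddle point: judged by electronic energy, it is the slowest step of this chain. The highest point of this chain, the saddle point of step 1, does not belong to its slowest step: the largest barrier is step 2's. As to that point, the highest point of this chain is the saddle point of step 1, 70.2 kcal/mol above the starting molecule. For the second saddle point, the saddle point of step 2 lies 33.0 kcal/mol above the starting molecule: the product of step 1 lies 48.0 kcal/mol below the starting molecule, and step 2's barrier of 81.0 kcal/mol comes on top of that. As to the two products, the end of this chain lies 8.3 kcal/mol below the starting molecule.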